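`CC(C)(C)[N+:9](=[CH2:3])[O-:7].C[Se][CH:2]=[CH2:1]`

Trust only what is drawn. Two new bonds have to be made, C3-C2 and O7-C1, and the whole step stands in `CC(C)(C)[N+:9](=[CH2:3])[O-:7].C[Se][CH:2]=[CH2:1]>>C[Se][C@@H:2]1[CH2:3][N:9](C(C)(C)C)[O:7][CH2:1]1`. Nothing drawn has to break outright. C3-N9 drops to a single bond, and C2-C1 drops to a single bond. The step drawn here, read from left to right, is a 1,3-dipolar cycloaddition of a nitrone to an alkene.

Now the atoms, one partner at a time. In `CC(C)(C)[N+:9](=[CH2:3])[O-:7]`, C3 is a methylene end joined by a double bond to N9; N9 also bears the tert-butyl group and the formal positive charge, and O7, joined to N9, bears the formal negative charge. In `C[Se][CH:2]=[CH2:1]`, C2 carries the methylseleno group and is joined by a double bond to C1, the methylene end. The labels tell which atom must meet which: C3 bonds to C2, and O7 bonds to C1.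

In the product `C[Se][C@@H:2]1[CH2:3][N:9](C(C)(C)C)[O:7][CH2:1]1`, the ring holds five atoms: C2, C3, N9, O7 and C1. N9 keeps the tert-butyl group, the methylseleno group stays on C2, and neither N9 nor O7 bears a formal charge any more. N9-O7 is drawn as a single bond on both sides, so the drawing is silent on it.

The drawing gives the atoms that end up joined; heights and distances along the way have to come from the calculation. For the numbers that come now, unless something else is named, an energy here is an electronic energy at B3LYP-D3(BJ)/def2-SVP in the gas phase and a barrier is counted from the complex of the two partners. Likewise, bond orders are Wiberg bond orders in the IAO basis and charges are IAO charges. The transition state in question has the reacting atoms in a ring of five, and it is the endo one, with the methylseleno group as the reference group.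

So what are the length and the bond order of C3-C2 and O7-C1 at a point on the climb? At 24% of the stretch of the path in which the bonds change, the electronic energy at B3LYP-D3(BJ)/def2-SVP in the gas phase is 7.9 kcal/mol above the complex of the two partners, with C3-C2 at 2.58 Å (bond order 0.10), O7-C1 at 2.37 Å (0.12).

Where does the transition state lie? The transition state lies at 56% of the stretch of the path in which the bonds change.

By bond order, how far have C3-C2 and O7-C1 come at that saddle point? The two forming bonds have made 43% of their change in bond order at the transition state, on average: by that measure (under 40% early, over 60% late) it is central; where it lies on the way, in per cent of the stretch, is another measure.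

How high does it stand? The calculation gives a 15.3 kcal/mol barrier at B3LYP-D3(BJ)/def2-SVP in the gas phase, in electronic energy, above the complex of the two partners. Beside it stands a 17.8 kcal/mol barrier at ωB97M-V/def2-TZVP//B3LYP-D3(BJ)/def2-SVP in the gas phase, in electronic energy, above the complex of the two partners. The path runs in one stage.

Past the saddle point, what are the length and the bond order of C3-C2 and O7-C1? At 98% of the stretch of the path in which the bonds change, the electronic energy at B3LYP-D3(BJ)/def2-SVP in the gas phase is 11.9 kcal/mol below the complex of the two partners, with C3-C2 at 1.61 Å (bond order 0.94), O7-C1 at 1.54 Å (0.90). At 98% of that stretch the path is not yet at its end: the energy there lies 8.1 kcal/mol above the minimum at the product end of the path. The step has a reaction energy of -20.0 kcal/mol at B3LYP-D3(BJ)/def2-SVP in the gas phase, in electronic energy, between the minima at the two ends of the path.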